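`c1ccc(C[N:2]=[N+:9]=[N-:8])cc1.C[C:7]1=[CH:3]C1`

What has to change for these two molecules to become one? Two bonds form, N2-C7 and N8-C3. They join the azide `[N-]=[N+]=NCc1ccccc1` to the ring alkene `CC1=CC1`, and the outcome is `C[C@@]12C[C@@H]1N=NN2Cc1ccccc1`. With labels on the reacting atoms the step is `c1ccc(C[N:2]=[N+:9]=[N-:8])cc1.C[C:7]1=[CH:3]C1>>C[C@@:7]12C[C@@H:3]1[N:8]=[N:9][N:2]2Cc1ccccc1`.

What can be read off the drawings alone? In the azide, N2 carries the benzyl group, N9 is the middle nitrogen with the positive formal charge, and N8 is the terminal nitrogen with the negative one. In the alkene, C7 bears the methyl group and C3 bears a hydrogen, and both belong to a ring of three carbons. C7-C3 drops to a single bond. N2-N9 drops to a single bond as well. At the saddle point the reacting atoms N2, N9, N8, C3 and C7 form a ring of five atoms.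

How high is the saddle point, and how does the answer depend on the level that is asked? A convention is needed before any energy can be quoted: unless something else is named, an energy here is an electronic energy at B3LYP-D3(BJ)/def2-SVP in the gas phase, and a barrier is counted from the separated molecules. The geometries of the saddle point and of the minima on both sides were optimised at B3LYP-D3(BJ)/def2-SVP, and every other level is a single point on them.

What does the geometry's own level say of the climb? It yields a barrier of 9.6 kcal/mol in electronic energy above the separated molecules at B3LYP-D3(BJ)/def2-SVP in the gas phase. What do PBE0-D3(BJ)/def2-SVP and PBE0-D3(BJ)/def2-TZVP say? The single point at the former has a barrier of 9.8 kcal/mol in electronic energy above the separated molecules at PBE0-D3(BJ)/def2-SVP//B3LYP-D3(BJ)/def2-SVP in the gas phase. At the latter the same question is answered by a barrier of 13.3 kcal/mol in electronic energy above the separated molecules at PBE0-D3(BJ)/def2-TZVP//B3LYP-D3(BJ)/def2-SVP in the gas phase. And the remaining levels? Next stands a barrier of 18.1 kcal/mol in electronic energy above the separated molecules at M06-2X/def2-TZVP//B3LYP-D3(BJ)/def2-SVP in the gas phase. Then comes a barrier of 17.4 kcal/mol in electronic energy above the separated molecules at ωB97X-D/def2-TZVP//B3LYP-D3(BJ)/def2-SVP in the gas phase. The list of barriers closes with a barrier of 15.5 kcal/mol in electronic energy above the separated molecules at ωB97M-V/def2-TZVP//B3LYP-D3(BJ)/def2-SVP in the gas phase.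

How far does each of these stand from the value at the geometry's own level? The levels are taken in the same order. Going from B3LYP-D3(BJ)/def2-SVP to PBE0-D3(BJ)/def2-SVP//B3LYP-D3(BJ)/def2-SVP, in electronic energy in the gas phase, moves the barrier, counted from the separated molecules, by 0.3 kcal/mol, which counts as about the same. Going from B3LYP-D3(BJ)/def2-SVP to PBE0-D3(BJ)/def2-TZVP//B3LYP-D3(BJ)/def2-SVP, in electronic energy in the gas phase, raises the barrier, counted from the separated molecules, by 3.7 kcal/mol. Going from B3LYP-D3(BJ)/def2-SVP to M06-2X/def2-TZVP//B3LYP-D3(BJ)/def2-SVP, in electronic energy in the gas phase, raises the barrier, counted from the separated molecules, by 8.5 kcal/mol. Going from B3LYP-D3(BJ)/def2-SVP to ωB97X-D/def2-TZVP//B3LYP-D3(BJ)/def2-SVP, in electronic energy in the gas phase, raises the barrier, counted from the separated molecules, by 7.8 kcal/mol. Going from B3LYP-D3(BJ)/def2-SVP to ωB97M-V/def2-TZVP//B3LYP-D3(BJ)/def2-SVP, in electronic energy in the gas phase, raises the barrier, counted from the separated molecules, by 5.9 kcal/mol.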